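At the reactant end of this path I have two molecules and a list of atoms to keep an eye on. The step as drawn is `O=C1CC[N+:6](=[CH2:7])[N-:8]1.O=[N+]([O-])[CH:9]=[CH2:2]>>O=C1CC[N:6]2[CH2:7][C@H:9]([N+](=O)[O-])[CH2:2][N:8]12`. As drawn, from left to right, this step is a 1,3-dipolar cycloaddition of an azomethine imine to an alkene.

The first molecule is `C=[N+]1CCC(=O)[N-]1`. It is a five-membered ring that holds a carbonyl group, two methylene groups and two nitrogens next to each other. Its labelled form, `O=C1CC[N+:6](=[CH2:7])[N-:8]1`, shows N6 with the positive charge and a double bond to C7, a methylene carbon outside the ring. N8 carries the negative charge and is bonded to N6 and to the carbonyl carbon. The second molecule, `O=[N+]([O-])[CH:9]=[CH2:2]`, is an alkene with a nitro group on C9, and C2 is its methylene end.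

Reading across the arrow, two bonds form: C7-C9 and N8-C2. C7-N6 drops to a single bond. C9-C2 drops to a single bond as well. The nitro group stays on C9. The molecule on the right, `O=C1CC[N:6]2[CH2:7][C@H:9]([N+](=O)[O-])[CH2:2][N:8]12`, has two five-membered rings that share one bond. The new ring holds N6, C7, C9, C2 and N8. The transition state on this path has the exo shape.

From here I read the path point by point. For the energies, the level is B3LYP-D3(BJ)/def2-SVP in the gas phase, the energies are given in electronic energy and a barrier is counted from the complex of the two partners, unless something else is named. For the bonds, bond orders are Wiberg bond orders in the IAO basis and charges are IAO charges. The atoms to watch are C7, C9, N8 and C2: at 2% of the stretch of the path in which the bonds change, the electronic energy at B3LYP-D3(BJ)/def2-SVP in the gas phase is 1.9 kcal/mol above the complex of the two partners, with C7-C9 at 3.00 Å (bond order 0.04), N8-C2 at 2.50 Å (0.10).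

How high is the climb from the complex? The calculation finds a barrier that comes to 8.6 kcal/mol in electronic energy above the complex of the two partners at B3LYP-D3(BJ)/def2-SVP in the gas phase. Beside it stands a barrier that comes to 10.4 kcal/mol in electronic energy above the complex of the two partners at ωB97M-V/def2-TZVP//B3LYP-D3(BJ)/def2-SVP in the gas phase.

Where does the transition state lie? The transition state comes at 50% of the stretch of the path in which the bonds change.

How far have the two forming bonds come at the transition state? Early or late is judged here by the bond orders: on average the two forming bonds have come 37% of their way at the transition state (early under 40%, late over 60%), which makes it early; the place on the way, in per cent of the stretch, is a second measure. The path runs in one stage.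

Now to C7-C9 and N8-C2 again: at 50% of the stretch of the path in which the bonds change, the electronic energy at B3LYP-D3(BJ)/def2-SVP in the gas phase is 8.6 kcal/mol above the complex of the two partners, with C7-C9 at 2.35 Å (bond order 0.28), N8-C2 at 1.99 Å (0.45). The point at 50% of that stretch is not the path's end: its energy stands 41.2 kcal/mol above the minimum at the product end of the path. The step as a whole has a reaction energy that comes to -32.6 kcal/mol in electronic energy between the minima at the two ends of the path at B3LYP-D3(BJ)/def2-SVP in the gas phase.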